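`[H]/N=[C:5](\[CH:6]=[N:1]\N)[C:2](C)(N)[CH3:4]`

I start with the bonds. N1-H4 has to be made. C4-H4 and C2-C5 have to be broken. The reaction as drawn is `[H]/N=[C:5](\[CH:6]=[N:1]\N)[C:2](C)(N)[CH3:4]>>C[C:2](N)=[CH2:4].N=[C:5]=[CH:6][NH:1]N`.

I read the left side atom by atom. C2 carries a methyl group, an amino group, the methyl carbon C4 and the carbon C5. C5 carries an imine group and is joined to C6. C6 is double-bonded to N1, and N1 carries an amino group. H4 is bonded to C4. On the right side it is bonded to N1. So H4 has to move from C4 across to N1.

Now I walk round the reacting atoms: C4, C2, C5, C6, N1, H4, and back to C4. That is a ring of six atoms at the transition state.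

Three other bonds change on the drawing. C2-C4 rises to a double bond. C5-C6 rises to a double bond. C6-N1 drops to a single bond. The molecule splits in two. C2 and C4 go into one product, `[CH2:4]=[C:2](C)N`. C5, C6 and N1 go into the other, `N=[C:5]=[CH:6][NH:1]N`, and H4 goes with N1.

That settles what has to happen. Three things stay open. Where on the path does the transition state lie? How high is it? And do the bonds change together or one after the other?

I need my conventions now. Energies are given in electronic energy at B3LYP-D3(BJ)/def2-SVP in the gas phase, unless something else is named, and a barrier is counted from the minimum at the reactant end of the path. For the bonds, bond orders are Wiberg bond orders in the IAO basis.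

I take a point on the climb and look at N1-H4, C4-H4 and C2-C5 there. 25% into the stretch of the path in which the bonds change, the electronic energy at B3LYP-D3(BJ)/def2-SVP in the gas phase stands at 42.0 kcal/mol above the minimum at the reactant end of the path; N1-H4 is 1.88 Å long (bond order 0.06), C4-H4 is 1.10 Å long (0.89), C2-C5 is 1.99 Å long (0.66).

Next I go to the top of the path. Where is it? The transition state lies at 69% of the stretch of the path in which the bonds change. Judged by how far the bond changes have come, the transition state is central.

How high is that top? The climb comes out as a 64.4 kcal/mol barrier in electronic energy above the minimum at the reactant end of the path at B3LYP-D3(BJ)/def2-SVP in the gas phase. Beside it stands a 71.8 kcal/mol barrier in electronic energy above the minimum at the reactant end of the path at ωB97M-V/def2-TZVP//B3LYP-D3(BJ)/def2-SVP in the gas phase.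

Now the sequence. I set C2-C5 beside each of the two bonds to H4. Along the path C2-C5 changes before N1-H4, and along the path C2-C5 changes before C4-H4.

Where along the stretch does each of the three stand at the middle of its change? C2-C5 reaches half of its change at 42% of the stretch of the path in which the bonds change, N1-H4 reaches half of its change at 71% of that stretch, and C4-H4 reaches half of its change at 70% of that stretch.

Then I look once again at the three bonds, on the product side of the top. 98% into the stretch of the path in which the bonds change, the electronic energy at B3LYP-D3(BJ)/def2-SVP in the gas phase stands at 48.4 kcal/mol above the minimum at the reactant end of the path; N1-H4 is 1.04 Å long (bond order 0.82), C4-H4 is 1.86 Å long (0.08), C2-C5 is 2.75 Å long (0.03).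

At 98% of that stretch the path is not yet at its end: the energy there lies 9.0 kcal/mol above the minimum at the product end of the path. For the whole step I write down a reaction energy in electronic energy between the minima at the two ends of the path at B3LYP-D3(BJ)/def2-SVP in the gas phase that comes to 39.4 kcal/mol.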